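Look first at the organic partner, an acetyl quinoxaline dioxide with a methyl ester on its benzene ring, and at the ruthenium pincer hydride it is bound to: `COC(=O)c1ccc2c(c1)[n+]([O-])c([C:1](C)=[O:4])c(C)[n+]2[O-].[RuH2:3]<-1<-2(<-[C-]#[O+])<-[NH:6](CC[P]1(C(C)C)C(C)C)CC[P]2(C(C)C)C(C)C>>COC(=O)c1ccc2c(c1)[n+]([O-])c([C@H:1](C)[O-:4])c(C)[n+]2[O-].[RuH+:3]<-1<-2(<-[C-]#[O+])<-[P](C(C)C)(C(C)C)CC[NH:6]1CC[P]2(C(C)C)C(C)C`. The two drawn molecules make up a single complex at the start. The acetyl group on the diazine ring holds C1 and O4, and both nitrogens of that ring carry an oxide oxygen. What sits on the metal? At the start Ru3 holds carbon monoxide and an amine pincer with two diisopropylphosphino arms. H3 and a second hydride sit on Ru3 as well, and H6 sits on N6. What does the step do? In kind, the step is a hydride transfer from ruthenium to a carbonyl carbon, which gives an ion pair. As drawn, C1-H3 forms, and Ru3-H3 breaks. Coordinates and energies were produced by the neural network potential OrbMol v2. Take the forecast first, then the calculation.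

The forecaster had the drawing, the kind of step, the method and a note on the starting form, and no number. The forecaster judged that H3, if it lay opposite the other hydride, was weakly held and very ready to leave. It reasoned that C1 was an unusually eager acceptor, its ring being depleted by the oxidised nitrogens and the remote ester, and that the charge growing on O4 would be well stabilised. It expected N6-H6 to donate a hydrogen bond to O4 along the path, which lowered the cost of separating charge. It judged the gas phase the main penalty, as the step created a cation and an alkoxide with nothing around them, but it reasoned that the contact through the hydrogen bond and the hydride opposite the vacated site would offset much of that. It therefore expected a small barrier and a step almost thermoneutral, slightly uphill. It reasoned further that the saddle point would be fairly central or slightly early, with H3 still well away from C1.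

OrbMol v2 imitates ωB97M-V/def2-TZVPD, and a small network taught at this level on similar steps corrected the electronic energies. Keep one caution in view: the electronic energies contain no zero-point energy, and a hydrogen moves in this step. The scale is gas-phase electronic energy, from the starting form. The calculation returns a 7.9 kcal/mol barrier. The start is one located arrangement of the partners, in one conformer, which need not be the lowest. For the barrier the forecast came to 8.0 kcal/mol, 0.1 kcal/mol too high. The step ends 3.6 kcal/mol below its start, which leaves 11.5 kcal/mol for the reverse step. The guess of 2.0 kcal/mol for end minus start ended up 5.6 kcal/mol too high.

What does the top of the barrier look like? C1-H3 is 1.73 Å at the top of the barrier, and Ru3-H3 reads 1.74 Å at the top of the barrier. For C1-H3 in the transition structure the guess stood at 1.60 Å, 0.13 Å too short. The guess of 1.80 Å for Ru3-H3 at the transition state came out 0.06 Å too long. O4···H6 measures 1.95 Å at the top of the barrier, and N6-H6 is 1.03 Å at the top of the barrier. The angle Ru3-H3-C1 is 147° at the top of the barrier, and at the top of the barrier the angle N6-H6-O4 comes to 158°. O4-C1 is 1.24 Å at the top of the barrier, and Ru3-N6 is 2.18 Å at the top of the barrier.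

And the final form? At the end H3 still bridges to Ru3, though no bond is drawn. H6 stays on N6, and at the end it holds O4 in an ion pair, and its own move was not followed. No bond lengths are given for the start and the end, as too few were checked. Only this one step of the cycle was computed.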